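In `COC[n:3]1[n:1][n:2][c:8](C(F)(F)F)[n:9]1` a methoxymethyl group stands on N3, attached through its methylene carbon, and a trifluoromethyl group stands on C8. The reaction as drawn is `COC[n:3]1[n:1][n:2][c:8](C(F)(F)F)[n:9]1>>COC[N-:3][N+:9]#[C:8]C(F)(F)F.[N:1]#[N:2]`. The step drawn here, read from left to right, is a loss of dinitrogen from a 2,5-disubstituted tetrazole to a nitrile imine.

What does the reactant ring consist of? It is a five-membered ring of four nitrogens and one carbon. Going round it, the atoms run N3, N1, N2, C8, N9 and back to N3. The two ring atoms with substituents, N3 and C8, are linked on one side through N1 and N2 and on the other side through N9 alone. N1, N2 and N9 carry no substituent.

Which bonds are lost? Two bonds break in this step: C8-N2 and N3-N1. They are the two ring bonds that tie the pair N1 and N2 to the remaining ring atoms. No pair of atoms that was apart in the reactant is joined in the products. With both bonds broken the ring is open, and N1 and N2 leave as `[N:1]#[N:2]`, dinitrogen, drawn with a triple bond between them.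

What is left behind? The other product, `COC[N-:3][N+:9]#[C:8]C(F)(F)F`, keeps N3, N9 and C8 as an open chain, with N9 in the middle. N3 stays bonded to N9, and C8 stays bonded to N9. In this product, the link between C8 and N9 is drawn as a triple bond. N3 carries a formal negative charge and N9 a formal positive charge, and C8 carries no formal charge.

Where do the two groups end up? Each stays on the atom that bore it in the ring, and neither has a bond that changes. The methoxymethyl group therefore sits on the negatively charged end of the chain: its methylene carbon is bonded to N3, its oxygen stands beyond that carbon, and a methyl group closes it off. The trifluoromethyl group sits on the opposite end of the chain: its carbon, with three fluorines, is bonded to C8.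

Counted from the minimum at the reactant end of the path, the energies are electronic, at B3LYP-D3(BJ)/def2-SVP in the gas phase; how far a bond has come is measured by the share made of its change in Wiberg bond order from end to end of the path. The barrier comes to 43.3 kcal/mol, the reaction energy to +22.2 kcal/mol. The saddle point has C8-N2 at 1.80 Å (bond order 0.51) and N3-N1 at 2.23 Å (bond order 0.29). At the saddle point the two breaking bonds have come 70% of their way on the mean; its class, 74 steps computed alike, has a median of 68%, with eight of ten from 67% to 71%: this step lies at the upper edge of that span, within a point of its end. Up to a reaction energy of +20.4 kcal/mol, their median, these steps make up the less uphill half, with saddle points at a median of 68%; the other half at 69%: within a point of each other: in this class the two halves do not part; this step is of the more uphill half. Beside two other classes computed alike, from the most downhill on, each with its median reaction energy and the median of how far the bonds have come at its saddle points: a Diels-Alder reaction, 3,848 steps: -34.9 kcal/mol, 35%; a hetero-Diels-Alder reaction of a heterodiene with an alkene, 165 steps: -29.0 kcal/mol, 35%; this step's class, 74 steps: +20.4 kcal/mol, 68%. Within 3 points of the median of this step's class: there lie eight of ten or more of its steps, and so much a next step of the class has to allow for.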